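`CC/[C:3]([CH3:7])=[CH:4]/[CH:6]=[O:1]>>CC[C:3](=[CH2:7])/[CH:4]=[CH:6]\[OH:1]`

`Fc1cccc(/[C:3]([CH3:7])=[CH:4]/[CH:6]=[O:1])c1>>Fc1cccc([C:3](=[CH2:7])/[CH:4]=[CH:6]\[OH:1])c1`

Each of the two reactions drawn here, read from left to right, is a [1,5] sigmatropic shift of hydrogen from a methyl group, cis to the carbonyl group, to the oxygen of an enone or enal, giving a dienol.

Same in the ethyl member and the 3-fluorophenyl member: each reactant is an enal built on the chain O1, C6, C4, C3, C7. O1 is the carbonyl oxygen on C6, which carries one hydrogen, making this end an aldehyde. C6 is joined to C4, C4 is double-bonded to C3, and C3 carries the methyl carbon C7. H7 is one of the three hydrogens on that methyl group. In this step H7-C7 breaks and H7-O1 forms, placing the hydrogen on the oxygen at the other end of the chain. The double bonds change places too: C7-C3 rises to a double bond, C4-C6 rises to a double bond, C3-C4 drops to a single bond and C6-O1 drops to a single bond.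

What changes from one member to the other is the group on C3: an ethyl group in the ethyl member, a 3-fluorophenyl group in the 3-fluorophenyl member. That group sits directly on a reacting atom: C3 keeps its three neighbours, but both of its bonds in the chain change order, and C3 is next to C7, the carbon that gives up H7. The fluorine stands on the ring, two ring bonds from the carbon joined to C3. Each product is a dienol with a methylene end at C7 and the hydroxyl group on C6, the ethyl or 3-fluorophenyl group still on C3.

Every barrier below is an electronic energy at B3LYP-D3(BJ)/def2-SVP; the zero of both barriers is the reactant at its lowest located minimum; at 1.0 kcal/mol or less a gap counts as too close to call; each structure is the one optimised in the gas phase, with the solvent model added by a single-point calculation.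

The ethyl member comes to a barrier of 27.8 kcal/mol in the gas phase, the 3-fluorophenyl member to one of 26.3 kcal/mol; between the two lies a gap of 1.5 kcal/mol, the 3-fluorophenyl member being the lower.

The ethyl member's barrier stands at 28.3 kcal/mol and the 3-fluorophenyl member's at 26.9 kcal/mol in a conductor-like polarizable continuum model of toluene; the 3-fluorophenyl member's is the lower by 1.4 kcal/mol.

Going from the gas phase to the conductor-like model of toluene, the barrier of the ethyl member moves by +0.5 kcal/mol, that of the 3-fluorophenyl member by +0.6 kcal/mol; with its sign, as the 3-fluorophenyl member's barrier less the ethyl member's, the gap reads -1.5 kcal/mol and then -1.4 kcal/mol: a move of 0.1 kcal/mol.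

Among 148 counted pairs that 120 reactions of the class form, by size, the median move is 0.6 kcal/mol for a barrier and 0.1 kcal/mol for a gap, and eight gaps of ten move by 0.2 kcal/mol or less; where the gap is called in the gas phase, in 54 pairs, the order holds in the conductor-like model of toluene in 48, turns in none and is too close to call in 6; this pair is among those counted.

Should a further pair of this class come up, take the gap in the gas phase as the estimate of the gap in the conductor-like model of toluene, usually to within 0.2 kcal/mol; a barrier by itself moves by 0.6 kcal/mol in the median, at least twice as far as a gap (0.1 kcal/mol); what is counted is what the change of medium does to a pair's gap, not the error of the continuum model.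

This pair's gap moves by 0.1 kcal/mol, within the allowance of 0.2 kcal/mol; the order of the two holds, with the 3-fluorophenyl member the lower in the gas phase as in the conductor-like model of toluene.

How often such an estimate holds was counted on some computed cases of the class; for further cases it may hold less often.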